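In `[CH2:3]=[CH:4]/[CH:7]=[CH:8]\[CH2:6]CC(C)C` the migrating hydrogen H6 sits on C6, a saturated carbon that carries an isobutyl group on one side and the diene on the other. The diene runs from C8 through C7 and C4 to C3, a terminal methylene end, and the C8-C7 double bond is drawn cis. On the way to `[CH3:3]/[CH:4]=[CH:7]\[CH:8]=[CH:6]\CC(C)C` the bond H6-C6 breaks and the bond H6-C3 forms. C6-C8 rises to a double bond, and C7-C4 rises to a double bond. C8-C7 drops to a single bond, and C4-C3 drops to a single bond. C3 ends as a methyl group.

From these structures the forecaster reasoned that the cis double bond already places the two termini within reach, so that no further conformational price should arise beyond bringing them together. It reasoned that a strong bond from carbon to hydrogen would be partly broken while the diene is distorted, and it expected the isobutyl group to help only slightly. The forecaster concluded that the barrier should be that of an unactivated shift of this kind. For the reaction energy, the forecaster argued that a terminal alkene would be exchanged for an internal one with conjugation kept, so the product should lie below the reactant.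

Before any number, the convention: energies are given in electronic energy at ωB97M-V/def2-TZVP//B3LYP-D3(BJ)/def2-SVP in the gas phase, unless something else is named, and a barrier is counted from the reactant at its lowest located minimum. For the climb to the saddle point the calculation gives a barrier in electronic energy above the reactant at its lowest located minimum at ωB97M-V/def2-TZVP//B3LYP-D3(BJ)/def2-SVP in the gas phase that comes to 38.1 kcal/mol. On this quantity, the blind forecast of 36.0 kcal/mol for the barrier in electronic energy above the reactant at its lowest located minimum at ωB97M-V/def2-TZVP//B3LYP-D3(BJ)/def2-SVP in the gas phase was 2.1 kcal/mol too low. The same saddle point also has a barrier in electronic energy above the minimum at the reactant end of the path at ωB97M-V/def2-TZVP//B3LYP-D3(BJ)/def2-SVP in the gas phase that comes to 35.5 kcal/mol. The two sides of the reaction are separated by a reaction energy in electronic energy between the separate, relaxed molecules of the two sides at ωB97M-V/def2-TZVP//B3LYP-D3(BJ)/def2-SVP in the gas phase that comes to -3.4 kcal/mol. The blind forecast of -4.0 kcal/mol for the reaction energy in electronic energy between the separate, relaxed molecules of the two sides at ωB97M-V/def2-TZVP//B3LYP-D3(BJ)/def2-SVP in the gas phase was 0.6 kcal/mol too low, which counts as a hit.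

There remains the level of theory, with the geometries kept: the barrier in electronic energy above the reactant at its lowest located minimum in the gas phase, always with the saddle point and the minima on both sides as optimised at B3LYP-D3(BJ)/def2-SVP, comes to 34.4 kcal/mol at B3LYP-D3(BJ)/def2-SVP, 35.7 kcal/mol at B3LYP-D3(BJ)/6-31G(d), 32.4 kcal/mol at PBE0-D3(BJ)/def2-SVP and 38.1 kcal/mol at ωB97M-V/def2-TZVP. Against the geometry's own level, going from B3LYP-D3(BJ)/def2-SVP to B3LYP-D3(BJ)/6-31G(d)//B3LYP-D3(BJ)/def2-SVP, in electronic energy in the gas phase, raises the barrier, counted from the reactant at its lowest located minimum, by 1.3 kcal/mol. With the other functional, going from B3LYP-D3(BJ)/def2-SVP to PBE0-D3(BJ)/def2-SVP//B3LYP-D3(BJ)/def2-SVP, in electronic energy in the gas phase, lowers the barrier, counted from the reactant at its lowest located minimum, by 2.0 kcal/mol.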